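The question is which bonds change between the two sides of `CO[C:1]1=[CH:2][CH:10]=[C:4](C)[CH2:5][S:9](=O)(=O)[CH2:7]1>>CO[C:1](/[CH:2]=[CH:10]\[C:4](C)=[CH2:5])=[CH2:7].O=[S:9]=O`, and what the calculation gives for this step. The sulfur S9 of the reactant `CO[C:1]1=[CH:2][CH:10]=[C:4](C)[CH2:5][S:9](=O)(=O)[CH2:7]1` carries two oxygens and is bonded to the methylene carbons C5 and C7. Next to C7 stands C1, which bears a methoxy group; next to C5 stands C4, which bears a methyl group. As drawn, from left to right, this step is a cheletropic loss of sulfur dioxide from a 2,7-dihydrothiepine 1,1-dioxide to a hexa-1,3,5-triene whose middle double bond is cis along the chain. The ring of the reactant has seven atoms, six carbons and one sulfur. On the product side stand two molecules: the open chain `[CH2:5]=[C:4](C)/[CH:10]=[CH:2]\[C:1](=[CH2:7])OC` and sulfur dioxide `O=[S:9]=O`. C5-S9 breaks and C7-S9 breaks, and with these two bonds gone the ring is open. No pair of atoms that is unbonded in the reactant is bonded in the products; what is new lies within the carbon chain. C1-C7 rises to a double bond, C5-C4 rises to a double bond, and C10-C2 rises to a double bond. C2-C1 drops to a single bond, and C4-C10 drops to a single bond. In the triene, the methoxy-bearing C1 and the methyl-bearing C4 are the inner carbons of the two end double bonds, and their outer carbons C7 and C5 each carry two hydrogens. Throughout this class one molecule becomes two; the geometries, the harmonic frequencies and the energies all come from one level, B3LYP-D3(BJ)/def2-SVP in the gas phase; for both reaction energies the reactant side's energy is taken off the product side's: a difference between the separate, relaxed molecules of the two sides; free energies are for ideal gases at 298.15 K, each species at 1 atm. For this step the calculation gives a reaction energy of 20.7 kcal/mol in electronic energy and of 2.5 kcal/mol in free energy: its correction is -18.2 kcal/mol. The entropy term alone comes to -15.4 kcal/mol: two molecules move and turn freely where one did, and what was vibration is now free motion; the rest of the correction, -2.8 kcal/mol, is zero-point energy and thermal enthalpy. Across all classes, over 8,144 computed steps in which one molecule becomes two (none larger than 24 non-hydrogen atoms), the corrections centre on a median of -15.1 kcal/mol, with four in five between -17.1 kcal/mol and -13.3 kcal/mol; for a step whose class is not counted, that gives: electronic reaction energy less 15.1 kcal/mol, margin 2.0 kcal/mol. That margin comes from the steps counted, most of which lose a small molecule, and does not hold for every class: many steps that split a molecule take off about 18 kcal/mol. In this class by itself 137 steps are counted: a median correction of -18.0 kcal/mol, with four in five from -18.7 kcal/mol to -17.6 kcal/mol; this step lies inside that range. The finer rule puts the reaction energy in free energy of a further step of the class at its electronic reaction energy less 18.0 kcal/mol, margin 0.7 kcal/mol, that range's farthest reach from its median; neither margin says how accurate a reaction energy is at this level: each measures the spread of the correction. This step by the coarser rule: 5.6 kcal/mol, against 2.5 kcal/mol from the calculation, a gap of 3.1 kcal/mol, outside that rule's margin of 2.0 kcal/mol. With the class's median instead, 20.7 kcal/mol less 18.0 kcal/mol makes 2.7 kcal/mol, 0.2 kcal/mol away from the computed 2.5 kcal/mol, inside the class's margin of 0.7 kcal/mol; here the class's rule comes nearer.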